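Start with what you can read off the drawing: `C[C:4](=[CH2:2])[CH2:8][S@:5](C)=[N:3]S(=O)(=O)C1OCCO1>>C[C:4]([CH2:2][N:3](S(=O)(=O)C1OCCO1)[S:5]C)=[CH2:8]`. What sits on the reacting atoms? On the left, S5 carries a methyl group and is double-bonded to N3. N3 carries a sulfonyl group, and the sulfur of that group bears a five-membered ring with two oxygen atoms. C8 is a methylene attached to S5 and to C4. C4 carries a methyl group and a double bond to the terminal methylene C2.

Now hold the two sides against each other. What has to change? C2-N3 forms. C8-S5 breaks. C2-C4 and N3-S5 each drop to a single bond, and C4-C8 rises to a double bond. N3 stays on S5, and so does the methyl group of S5. As drawn, from left to right, this step is a [2,3] rearrangement of an allyl sulfilimine to an N-allyl sulfenamide.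

Where was the saddle point found? The saddle point and the minima on both sides were optimised at B3LYP-D3(BJ)/def2-SVP in the gas phase, and every other level here is a single point on those geometries. So two questions are open. How high is the barrier at each level? And how far does that number differ from one level to the next?

One convention before any energy: unless something else is named, barriers are counted from the reactant at its lowest located minimum and given in electronic energy, in the gas phase, at B3LYP-D3(BJ)/def2-SVP. What does the geometry's own level give? You get a 9.0 kcal/mol barrier at B3LYP-D3(BJ)/def2-SVP in the gas phase, in electronic energy, above the reactant at its lowest located minimum. Now take the single points in turn. The first one shows a 10.8 kcal/mol barrier at B3LYP/6-31G(d)//B3LYP-D3(BJ)/def2-SVP in the gas phase, in electronic energy, above the reactant at its lowest located minimum. Beside it stands a 9.7 kcal/mol barrier at B3LYP-D3(BJ)/6-31G(d)//B3LYP-D3(BJ)/def2-SVP in the gas phase, in electronic energy, above the reactant at its lowest located minimum. Then comes a 14.2 kcal/mol barrier at B3LYP-D3(BJ)/def2-TZVP//B3LYP-D3(BJ)/def2-SVP in the gas phase, in electronic energy, above the reactant at its lowest located minimum. The fourth single point carries a 20.2 kcal/mol barrier at M06-2X/def2-TZVP//B3LYP-D3(BJ)/def2-SVP in the gas phase, in electronic energy, above the reactant at its lowest located minimum.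

Now the other end of the step: where does the product sit against the reactant? The geometry's own level delivers a reaction energy of -26.8 kcal/mol at B3LYP-D3(BJ)/def2-SVP in the gas phase, in electronic energy, between the reactant and the product, each at its lowest located minimum. The single points, in the order you just went through, start with a reaction energy of -23.9 kcal/mol at B3LYP/6-31G(d)//B3LYP-D3(BJ)/def2-SVP in the gas phase, in electronic energy, between the reactant and the product, each at its lowest located minimum. Next comes a reaction energy of -24.4 kcal/mol at B3LYP-D3(BJ)/6-31G(d)//B3LYP-D3(BJ)/def2-SVP in the gas phase, in electronic energy, between the reactant and the product, each at its lowest located minimum. You then meet a reaction energy of -15.4 kcal/mol at B3LYP-D3(BJ)/def2-TZVP//B3LYP-D3(BJ)/def2-SVP in the gas phase, in electronic energy, between the reactant and the product, each at its lowest located minimum. The fourth one closes with a reaction energy of -17.6 kcal/mol at M06-2X/def2-TZVP//B3LYP-D3(BJ)/def2-SVP in the gas phase, in electronic energy, between the reactant and the product, each at its lowest located minimum.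

Go back to the barriers, and hold each single point against the geometry's own level. What is the gap each time? From B3LYP-D3(BJ)/def2-SVP to B3LYP/6-31G(d)//B3LYP-D3(BJ)/def2-SVP the barrier, counted from the reactant at its lowest located minimum, rises by 1.8 kcal/mol; both barriers are in electronic energy in the gas phase. For the second single point, from B3LYP-D3(BJ)/def2-SVP to B3LYP-D3(BJ)/6-31G(d)//B3LYP-D3(BJ)/def2-SVP the barrier, counted from the reactant at its lowest located minimum, moves by 0.7 kcal/mol: the two values count as about the same; both barriers are in electronic energy in the gas phase. On to the third: from B3LYP-D3(BJ)/def2-SVP to B3LYP-D3(BJ)/def2-TZVP//B3LYP-D3(BJ)/def2-SVP the barrier, counted from the reactant at its lowest located minimum, rises by 5.2 kcal/mol; both barriers are in electronic energy in the gas phase. For the fourth, from B3LYP-D3(BJ)/def2-SVP to M06-2X/def2-TZVP//B3LYP-D3(BJ)/def2-SVP the barrier, counted from the reactant at its lowest located minimum, rises by 11.2 kcal/mol; both barriers are in electronic energy in the gas phase.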